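`C[C@@H:3]1[O:8][CH:2]=[N:5][CH2:1]1`

A: Two bonds have to go. C2-O8 breaks and C3-C1 breaks. Nothing new forms between heavy atoms.

B: Show me the ring, so I can place the labels.

A: The reactant is `C[C@@H:3]1[O:8][CH:2]=[N:5][CH2:1]1`. Going round the ring: C3, O8, C2, N5, C1, and back to C3. C3 carries the methyl group and is a stereocentre. C2 is doubly bonded to N5.

B: So the two bonds that break are separated by C3 and O8 on one side, and by C2, N5 and C1 on the other. The ring falls into a two-atom fragment and a three-atom fragment.

A: Yes. The whole change is `C[C@@H:3]1[O:8][CH:2]=[N:5][CH2:1]1>>C[CH:3]=[O:8].[N+:5](=[CH-:2])=[CH2:1]`. C3 and O8 leave as the aldehyde `C[CH:3]=[O:8]`, in which C3-O8 rises to a double bond. C2, N5 and C1 leave as `[CH-:2]=[N+:5]=[CH2:1]`, drawn with a positive formal charge on N5 and a negative one on C2, and there C1-N5 rises to a double bond.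

B: And the reacting atoms are the ring itself.

A: All five of them, so the transition state is a ring of five atoms.

B: Then my questions. How high is the barrier? Where on the path does the transition state lie? Do the bonds change in one go or in separate stages? And how much of the two bonds remains at the product end?

A: Conventions before numbers: the level is B3LYP-D3(BJ)/def2-SVP in the gas phase and the energies are given in electronic energy, unless something else is named; a barrier is counted from the minimum at the reactant end of the path. Also, charges are IAO charges and bond orders are Wiberg bond orders in the IAO basis.

B: Start near the reactant end. What do the two ring bonds look like there, and what has been paid?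

A: The calculation gives a point for that: at 24% of the stretch of the path in which the bonds change the electronic energy at B3LYP-D3(BJ)/def2-SVP in the gas phase is 42.8 kcal/mol above the minimum at the reactant end of the path, with C2-O8 at 1.84 Å (bond order 0.70), C3-C1 at 1.78 Å (0.86).

B: Now to the stages.

A: According to the calculation, along the path the bonds change in one stage.

B: Where are the midpoints of the two bonds?

A: In the calculation C2-O8 is half changed at 35% of the stretch of the path in which the bonds change, and C3-C1 is half changed at 51% of that stretch.

B: I leave those two values as they stand. Where is the top?

A: The calculation finds that the transition state lies at 60% of that stretch. In addition, judged by how far the bond changes have come, the transition state is late.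

B: And its height?

A: The calculation gives a 71.2 kcal/mol barrier in electronic energy above the minimum at the reactant end of the path at B3LYP-D3(BJ)/def2-SVP in the gas phase. On the same geometries it also gives a 78.9 kcal/mol barrier in electronic energy above the minimum at the reactant end of the path at ωB97M-V/def2-TZVP//B3LYP-D3(BJ)/def2-SVP in the gas phase.

B: Last, the far end of the stretch. Look at the two gaps between the fragments, and at the energy there.

A: There the calculation shows that at 100% of the stretch of the path in which the bonds change the electronic energy at B3LYP-D3(BJ)/def2-SVP in the gas phase is 64.3 kcal/mol above the minimum at the reactant end of the path, with C2-O8 at 2.68 Å (bond order 0.04), C3-C1 at 2.71 Å (0.07).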